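`O=C(O)COc1ccc2c(-c3ccc4ccccc4c3)noc2[c:4]1[I:3].[Cu:2]<-1(<-[n]2c(cc(C(C)(C)C)cc2)-c2[n]1ccc(c2)C(C)(C)C)[O:1]C`

Which groups sit next to the metal Cu2 when an aryl iodide meets this copper methoxide complex? The step reads `O=C(O)COc1ccc2c(-c3ccc4ccccc4c3)noc2[c:4]1[I:3].[Cu:2]<-1(<-[n]2c(cc(C(C)(C)C)cc2)-c2[n]1ccc(c2)C(C)(C)C)[O:1]C>>[Cu:2]<-1([I:3])([O:1]C)([c:4]2c(ccc3c2onc3-c2cc3c(cc2)cccc3)OCC(=O)O)<-[n]2c(cc(C(C)(C)C)cc2)-c2cc(cc[n]12)C(C)(C)C`. The ligands of Cu2 at the start include di-tert-butylbipyridine and methoxide. Each pyridine ring of the bipyridine carries a tert-butyl group, and both ring nitrogens are held on Cu2, as is the oxygen O1. The two molecules make up one complex at the start. What kind of step is this? The step is the cleavage of an aryl-halogen bond at a neutral copper complex, an oxidative addition. By the drawing, Cu2-C4 and Cu2-I3 form while C4-I3 breaks. The carbon C4 belongs to a benzene ring fused to an isoxazole that bears a naphthyl group. On one side of C4 lies the ring carbon carrying the isoxazole oxygen, and on the other lies the ring carbon carrying an ether arm that ends in a carboxylic acid. The aryl halide is not yet bound to Cu2 at the start, and its approach is part of the climb. The source of energies and structures is a neural network potential, OrbMol v2. All three points were treated with paired spins, as a singlet.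

The forecaster had the structures, the type of step, the method and a remark on the start, but no number. The forecaster reasoned that the bipyridine and the hard, strongly donating methoxide made Cu2 electron-rich, which helped it push charge into the antibonding orbital of C4-I3, yet it judged that this metal held its filled shell tightly and gave up electrons at a cost. It expected a crowded centre in the product form, with bipyridine, methoxide, aryl and iodide all on a high-energy metal, and it concluded that the barrier was substantial and the step uphill. The forecaster counted the electron-poor C4, next to the fused isoxazole oxygen, and the weak carbon-iodine bond as aids. It weighed against them the ring oxygen and the ether arm flanking C4, which it judged added strain and lone-pair repulsion as Cu2 approached. It also reasoned that the carboxylic acid arm might form a hydrogen bond to O1 in the reactant form, stabilising the start, taking away some donation and pushing the barrier upward. Finally it expected a fairly late saddle, given the uphill energy, with Cu2-C4 almost formed and C4-I3 stretched in a three-centred arrangement.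

What did the calculation find? OrbMol v2 approximates ωB97M-V/def2-TZVPD; a small network trained at that level on similar steps corrected its electronic energies. The electronic energies hold no zero-point energy. The scale is gas-phase electronic energy, from the starting form. The path climbs over a barrier that comes to 31.2 kcal/mol. Just one starting conformer and arrangement of the partners was followed. Counted from the start, the final form is 18.4 kcal/mol higher, which leaves 12.8 kcal/mol for the reverse step.

How does the bond being cut behave along the path? C4-I3 passes from 2.07 Å in the reactant form to 2.32 Å at the saddle and to 3.05 Å in the product form. And the new bonds to the metal? Cu2-C4 passes from 2.06 Å at the saddle point to 1.88 Å in the product form, and at the saddle point Cu2-I3 is 2.54 Å, in the product form 2.50 Å. How do the other groups on Cu2 respond? The angle C4-Cu2-I3 goes from 59° in the transition state to 87° in the product form, and the angle O1-Cu2-C4 is 96° in the transition state and 86° in the product form. Cu2-O1 moves from 1.93 Å at the saddle point to 1.85 Å in the product form.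

How did the forecast fare? On the barrier the forecaster said 27.0 kcal/mol, which is 4.2 kcal/mol too low. On the end minus the start the forecaster said 12.0 kcal/mol, which is 6.4 kcal/mol too low. The guess for Cu2-C4 in the transition structure, 2.00 Å, proved 0.06 Å too short. The forecast of 2.40 Å for C4-I3 in the transition state lay 0.08 Å too long. One nitrogen of the chelating ligand is held only loosely by copper once this step has ended.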